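Note to self, read the drawing first: `O=[N+]([O-])c1ccc(-c2ccc[c:9]([C:2](=O)[N:1]=[N+:6]=[N-:5])c2)cc1>>[N:5]#[N:6].O=[N+]([O-])c1ccc(-c2ccc[c:9]([N:1]=[C:2]=O)c2)cc1`. C2 is a carbonyl carbon with two neighbours besides its oxygen: ring carbon C9 and N1, the start of the azide chain. From N1 the chain runs on through N6 to N5. C9 sits in a benzene ring that carries, meta to it, a second benzene ring, and that second ring has a nitro group para to the link between the rings. C9-N1 forms, C9-C2 breaks and N1-N6 breaks, while C2-N1 rises to a double bond and N5-N6 to a triple bond. N5 and N6 leave as dinitrogen.

The step drawn here, read from left to right, is a Curtius rearrangement.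

From the structures one would expect C9 to shift to N1 as the dinitrogen departs, in a single concerted motion. The migrating ring should fill the electron deficiency developing at N1. The forecaster reasoned that this concerted character should lower the barrier. The distant nitro group was thought to raise it slightly. The forecaster argued that release of dinitrogen and formation of the isocyanate should make the step clearly downhill. It reasoned that the lost carbon-carbon bond and the conjugated azide would offset part of that gain.

Now the energies. The level is ωB97M-V/def2-TZVP//B3LYP-D3(BJ)/def2-SVP in the gas phase and the energies are given in electronic energy, unless something else is named; a barrier is counted from the reactant at its lowest located minimum. The calculation finds a barrier in electronic energy above the reactant at its lowest located minimum at ωB97M-V/def2-TZVP//B3LYP-D3(BJ)/def2-SVP in the gas phase that comes to 31.8 kcal/mol. On the height of the climb, the blind forecast of 28.0 kcal/mol for the barrier in electronic energy above the reactant at its lowest located minimum at ωB97M-V/def2-TZVP//B3LYP-D3(BJ)/def2-SVP in the gas phase came out 3.8 kcal/mol too low.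

Next comes a barrier in electronic energy with zero-point energy above the reactant at its lowest located minimum at ωB97M-V/def2-TZVP//B3LYP-D3(BJ)/def2-SVP in the gas phase that comes to 28.5 kcal/mol. Enthalpy brings a barrier in enthalpy above the reactant at its lowest located minimum at ωB97M-V/def2-TZVP//B3LYP-D3(BJ)/def2-SVP in the gas phase that comes to 29.1 kcal/mol. Free energy gives a barrier in free energy (harmonic, 1 atm) above the reactant at its lowest located minimum at ωB97M-V/def2-TZVP//B3LYP-D3(BJ)/def2-SVP in the gas phase that comes to 27.1 kcal/mol. The standard state of a free energy for a dissolved species is the fixed reference concentration at which that species is counted. Moving to that reference gives a barrier in free energy (harmonic, 1 M) above the reactant at its lowest located minimum at ωB97M-V/def2-TZVP//B3LYP-D3(BJ)/def2-SVP in the gas phase that comes to 27.1 kcal/mol.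

Then the same geometries under other levels. Keeping the structures of the saddle point and of the minima on both sides as B3LYP-D3(BJ)/def2-SVP gave them, the barrier in electronic energy above the reactant at its lowest located minimum in the gas phase is 41.1 kcal/mol at B3LYP-D3(BJ)/def2-SVP, 35.5 kcal/mol at B3LYP/6-31G(d), 34.7 kcal/mol at M06-2X/6-311+G(d,p), 46.1 kcal/mol at PBE0-D3(BJ)/def2-SVP and 31.8 kcal/mol at ωB97M-V/def2-TZVP.

Continuum solvent comes at the end of the list. To begin with, going from the gas phase to a conductor-like polarizable continuum model of acetonitrile at B3LYP-D3(BJ)/def2-SVP, in electronic energy, lowers the barrier, counted from the reactant at its lowest located minimum, by 2.3 kcal/mol. Switching solvent, going from the gas phase to a conductor-like polarizable continuum model of toluene at B3LYP-D3(BJ)/def2-SVP, in electronic energy, lowers the barrier, counted from the reactant at its lowest located minimum, by 1.2 kcal/mol.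

Where does the step lead? The path closes on a -54.6 kcal/mol reaction energy in electronic energy between the minima at the two ends of the path at ωB97M-V/def2-TZVP//B3LYP-D3(BJ)/def2-SVP in the gas phase. The blind forecast of -18.0 kcal/mol for the reaction energy in electronic energy between the separate, relaxed molecules of the two sides at ωB97M-V/def2-TZVP//B3LYP-D3(BJ)/def2-SVP in the gas phase came out 34.9 kcal/mol too high.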